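Four bonds change in `C[N:5]([OH:6])[CH:1](C)[N:8](C)O>>C[N:5]([N:8](C)O)[CH:1](C)[OH:6]`: N5-N8 forms, C1-O6 forms, C1-N8 breaks and N5-O6 breaks. The reactant as drawn is an ethane carbon bearing a methyl group, a hydrogen and two N-methylhydroxylamino groups; in the product a hydroxyl group sits on that carbon and the two nitrogen atoms are joined directly. At the transition state the reacting atoms form a ring of four atoms.

Atom by atom, the IAO charge, at B3LYP-D3(BJ)/def2-SVP, in e at the reactant end of the path, then at the transition state, then at the product end: N8 -0.08, -0.02, 0.01; C1 0.09, 0.20, 0.20; O6 -0.44, -0.77, -0.53; N5 -0.08, -0.11, -0.16. O6 is the oxygen of the hydroxyl group that starts on one nitrogen and ends on the central carbon, and at the transition state O6 is more negative than at the reactant end of the path, by 0.33 e, and than at the product end, by 0.24 e. C1 is the central carbon, which carries the methyl group and a hydrogen throughout, and the largest shift toward positive charge among the labelled atoms on the way to the transition state is C1's: 0.11 e. Taken together, the labelled atoms bear more charge, whatever its sign, at the transition state than at either end of the path.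

Once more in the order reactant end of the path, transition state, product end, the bonds that change have these Wiberg orders (IAO basis, at B3LYP-D3(BJ)/def2-SVP): N5-N8 0.04, 0.54, 1.06; C1-O6 0.02, 0.25, 0.97; C1-N8 1.00, 0.56, 0.01; N5-O6 0.98, 0.27, 0.05. N5-O6 is the nitrogen-oxygen bond of the migrating hydroxyl group, and C1-O6 is the bond that attaches this group to the central carbon; at the transition state N5-O6, which breaks, has gone through 76% of its change in bond order, the most among the bonds that form or break, and C1-O6, which forms, through 24%, the least. The Wiberg orders of an atom's own changing bonds, summed at the reactant end of the path, then at the transition state, then at the product end: O6 (C1-O6 and N5-O6): 1.00, 0.52, 1.02, with its lowest value at the transition state; C1 (C1-O6 and C1-N8): 1.02, 0.81, 0.98, with its lowest value at the transition state. Of every 100 labelled atoms, in the steps computed for this set as this one was, that have two or more changing bonds and are more negative at the transition state than at either end of the path, the sum of these bonds' orders is lowest at the transition state, by 0.10 or more against both ends, in 95, neither lowest nor highest by that much in 5, and highest in 0; O6 is one of the 95 with the lowest sum at the transition state. For this exchange of the hydroxyl group on N5 against the hydroxylamino nitrogen N8 on C1, the calculation gives an 83.6 kcal/mol barrier in electronic energy above the minimum at the reactant end of the path at ωB97M-V/def2-TZVP//B3LYP-D3(BJ)/def2-SVP in the gas phase.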